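On seeing the structures, the forecaster thought of a ring of six reacting atoms in which everything changes in a single event. The reactants are `[H]/N=C/C1(C)CC1C`, drawn with labels as `[H]/[N:3]=[CH:7]/[C:6]1(C)C[CH:9]1C`, and dihydrogen, `[H][H]`. The product is `C[CH2:9]C/[C:6](C)=[CH:7]/[NH2:3]`. Read off the drawings, Ha-Hb breaks and C9-C6 of the three-membered ring breaks. C9-Hb forms and N3-Ha forms. N3-C7 drops to a single bond, and C6-C7 rises to a double bond.

The forecaster reasoned that dihydrogen would be a poor partner, since its bond is strong and nonpolar. It thought that dihydrogen would offer no easy place to take up electrons, so any thermal addition of it should cost a great deal. On the other side of the ledger, the forecaster argued that the ring bond should be cheaper to open than an ordinary carbon-carbon single bond. The forecaster held that the methyl groups would steady the developing partial charges a little, and that the nitrogen lone pair should be well placed to take up one hydrogen. It reasoned that the reaction would release energy, because two strong new bonds would replace the dihydrogen bond and the ring bond. From this balance the forecaster expected a high barrier, though one it judged could still be climbed.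

For the geometry, the forecaster pictured a ring bond stretched past a normal single bond yet still holding. The new carbon-hydrogen bond was expected to be long still. The forecaster judged that bond making and bond breaking would be roughly balanced, so it guessed a central transition state.

Now the calculation, geometry to begin with. The saddle point it gives has lengths of 1.62 Å for C9-Hb and 1.48 Å for N3-Ha and 0.95 Å for Ha-Hb and 2.09 Å for C9-C6 at the transition state. A word on terms: by bond order is meant the Wiberg bond order in the IAO basis, by charge the IAO charge, at B3LYP-D3(BJ)/def2-SVP on the data set's geometries. For the two breaking bonds the calculation gives Ha-Hb with a bond order of 0.52 at the transition state and C9-C6 with a bond order of 0.35. For the two new bonds to hydrogen, the bond order of C9-Hb at the transition state, 0.38, and that of N3-Ha, 0.37, are about the same. The backbone of the imine shows N3-C7 with a bond order of 1.47 at the transition state and C6-C7 with a bond order of 1.41. On how far the changes have come overall: on average the four forming and breaking bonds stand at 47% of their change in bond order. The charges found on the two hydrogens are -0.04 e on Hb and 0.06 e on Ha.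

Next the energies, and their convention: barriers are counted from the separate reactants, each as the data set optimised it on its own; unless something else is named they are given in electronic energy, in the gas phase, at B3LYP-D3/TZVP. The energies are the RGD1 data set's own, at B3LYP-D3/TZVP; the set assigned the saddle point to this reaction with a trained classifier and reports no path followed from it at a DFT level; bond orders and charges are ours, at B3LYP-D3(BJ)/def2-SVP on the data set's geometries. For the forward direction the calculation gives a 56.1 kcal/mol barrier in electronic energy at B3LYP-D3/TZVP in the gas phase (above the separate reactants, each as the data set optimised it on its own). Between the two sides it gives a reaction energy of -39.1 kcal/mol in electronic energy at B3LYP-D3/TZVP in the gas phase (between the molecules of the two sides, each as the data set optimised it on its own). For the way back it gives a reverse barrier of 95.2 kcal/mol in electronic energy at B3LYP-D3/TZVP in the gas phase (above the product as the data set optimised it on its own).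

That leaves the guesses, one at a time. On the height of the climb: the blind forecast of 48.0 kcal/mol for the barrier in electronic energy at B3LYP-D3/TZVP in the gas phase (above the separate reactants, each as the data set optimised it on its own) came out 8.1 kcal/mol too low. On the new bond at C9: the blind forecast of 1.55 Å for C9-Hb at the transition state came out 0.07 Å too short, which counts as a hit. On the opening ring bond: the forecast of 2.15 Å for C9-C6 came out 0.06 Å too long, which counts as a hit. On the look of the saddle point: the blind forecast that the transition state would be central holds: the transition state is central. A second calculation, at the more reliable ωB97M-V/def2-TZVP//B3LYP-D3(BJ)/def2-SVP and with each molecule at its lowest located minimum, gives this step a forward barrier of 63.1 kcal/mol.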